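The forecaster saw only the drawn structures, the list of bonds that change, the method and the medium; it saw no energy, no length and no bond order. The reactant is `Fc1ccc([C:2](=[CH2:9])/[CH:5]=[CH:6]\[CH3:7])cc1`, the product `Fc1ccc(/[C:2]([CH3:9])=[CH:5]/[CH:6]=[CH2:7])cc1`. In the reactant a chain of five carbon atoms runs from the methylene end C9 through C2, C5 and C6 to the methyl carbon C7, and C2 also carries the fluorophenyl ring. The double bond between C5 and C6 is drawn cis. The hydrogen H7 starts on C7 and ends on C9: H7-C7 breaks and H7-C9 forms. Along the chain C2-C9 drops to a single bond and C5-C2 rises to a double bond. Likewise C6-C5 drops to a single bond and C7-C6 rises to a double bond. The fluorophenyl ring and its fluorine atom are drawn alike on both sides.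

From these structures the forecaster reasoned that the cis arrangement would bring H7 close to C9. It pictured the hydrogen roughly midway between its two carbon atoms at the saddle point. The forecaster judged the aryl group on C2 to be conjugated with the diene on both sides, so it expected neither special help nor special harm from it at the transition state. The fluorine atom was thought to be too remote to matter. The forecaster compared the substitution of the double bonds on the two sides and concluded that reactant and product should lie close in energy. On that near-degeneracy the forecaster argued that the transition state should be central and that both partial bonds to H7 should be stretched to almost equal lengths. It guessed the breaking bond to be marginally the longer of the two, since it thought the product side a little more stable, but this runs the Hammond postulate backwards: a more stable product points to an earlier transition state, with a shorter breaking bond. For the barrier the forecaster reasoned that sharing one hydrogen between two carbon atoms would cost considerable bonding, and it expected no relief from the aryl group.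

The geometry comes before the energy. At the start of the computed path the methyl group has H7-C7 measuring 1.10 Å at the reactant end of the path. The optimised saddle point has H7-C9 measuring 1.43 Å at the transition state. On this forming bond, the forecast of 1.40 Å for H7-C9 was 0.03 Å too short, which counts as a hit. The bond that is given up appears there with H7-C7 measuring 1.43 Å. The forecast of 1.42 Å for H7-C7 was 0.01 Å too short, which counts as a hit. The stationary point carries a single imaginary frequency of 1616i cm-1, and within that motion H7-C9 makes up 51% of the stretching of the two forming and breaking bonds in the imaginary mode.

How far the electrons have moved is a separate question from the distances. For it, the charges are IAO charges and the bond orders are of Wiberg's kind, in the IAO basis, at B3LYP-D3(BJ)/def2-SVP. The hydrogen is bound to its new partner with an H7-C9 bond order of 0.47 at the transition state and to its old one with an H7-C7 bond order of 0.46. In the carbon chain the calculation finds a C2-C9 bond order of 1.34, a C5-C2 bond order of 1.38 and a C6-C5 bond order of 1.49; the remaining link has a C7-C6 bond order of 1.37. Counted as progress, on average the two forming and breaking bonds stand at 50% of their change in bond order. As to where the saddle point lies along the way, the blind forecast that the transition state would be central holds: the saddle point is central.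

The height of the saddle point remains. As a convention, what follows is electronic energy at ωB97M-V/def2-TZVP on geometries from B3LYP-D3(BJ)/def2-SVP in the gas phase wherever nothing else is named, with each barrier counted from the reactant at its lowest located minimum. The hydrogen shift has a 36.5 kcal/mol barrier in electronic energy above the reactant at its lowest located minimum at ωB97M-V/def2-TZVP//B3LYP-D3(BJ)/def2-SVP in the gas phase. Set against this value, the blind forecast of 35.0 kcal/mol for the barrier in electronic energy above the reactant at its lowest located minimum at ωB97M-V/def2-TZVP//B3LYP-D3(BJ)/def2-SVP in the gas phase was 1.5 kcal/mol too low, which counts as a hit.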